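In the ketene `C[C:1](Cl)=[C:7]=O`, C1 carries a methyl group and a chlorine and is doubly bonded to C7, and C7 carries a doubly bonded oxygen. In the aldehyde `COC(=O)OC[CH:4]=[O:8]`, C4 carries a hydrogen and is doubly bonded to O8. The other neighbour of C4 is a methylene group, which leads through an oxygen to a carbonate group.

Which bonds have to change? Joining the two partners makes a new bond C1-C4 and a new bond C7-O8. C1-C7 drops to a single bond, and C4-O8 drops to a single bond. C1 keeps its methyl group and its chlorine, and C4 keeps the methylene group with its carbonate. The product `COC(=O)OC[C@H]1OC(=O)[C@]1(C)Cl` holds a four-membered ring.

What should happen, judging from these structures alone? From the drawings, one would expect C7 to be strongly electrophilic and O8 to be the natural nucleophile. The forecaster reasoned that O8 should therefore approach C7 first. It reasoned that C1 would then carry carbanion-like density and swing toward C4 to close the ring. The forecaster concluded that C7-O8 should change before C1-C4. The forecaster pictured those two events as staggered enough to give a path in two stages. It judged that the transition state should lie central between reactants and product. The forecaster reasoned that forming two sigma bonds from two pi bonds in a four-membered ring with no catalyst would have its price in activation energy.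

The path itself needs two conventions. In what follows, energies are given in electronic energy at B3LYP-D3(BJ)/def2-SVP in the gas phase, unless something else is named, and a barrier is counted from the complex of the two partners. Throughout, charges are IAO charges and bond orders are Wiberg bond orders in the IAO basis.

Where do the atoms stand near the reactant end of the path? The two distances to look at are C1-C4 and C7-O8. In the calculation, at 3% of the stretch of the path in which the bonds change the electronic energy at B3LYP-D3(BJ)/def2-SVP in the gas phase is 17.5 kcal/mol above the complex of the two partners, with C1-C4 at 2.62 Å (bond order 0.05), C7-O8 at 2.21 Å (0.08).

How high is the top of the climb? Reaching the saddle point costs a 27.3 kcal/mol barrier in electronic energy above the complex of the two partners at B3LYP-D3(BJ)/def2-SVP in the gas phase. The same saddle point carries a 29.5 kcal/mol barrier in electronic energy above the complex of the two partners at ωB97M-V/def2-TZVP//B3LYP-D3(BJ)/def2-SVP in the gas phase. The blind forecast of 27.0 kcal/mol for the barrier in electronic energy above the complex of the two partners at B3LYP-D3(BJ)/def2-SVP in the gas phase was 0.3 kcal/mol too low, which counts as a hit.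

Where on the path does that top stand? The transition state lies at 28% of the stretch of the path in which the bonds change. Its place, then: the blind forecast that the transition state would be central does not hold: judged by how far the bond changes have come, the transition state is early.

How far have the two new bonds come once the top is passed? The same two distances and their bond orders are the thing to read again. On the product side of the saddle point, at 49% of the stretch of the path in which the bonds change the electronic energy at B3LYP-D3(BJ)/def2-SVP in the gas phase is 19.4 kcal/mol above the complex of the two partners, with C1-C4 at 2.20 Å (bond order 0.55), C7-O8 at 1.48 Å (0.79).

Do C7-O8 and C1-C4 change together or one after the other? C7-O8 reaches half of its change at 34% of the stretch of the path in which the bonds change, and C1-C4 reaches half of its change at 44% of that stretch. The blind forecast that C7-O8 would change before C1-C4 along the path has the numbers leaning its way: they put C7-O8 ahead, though not by enough on every measure for a firm call.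

How many stages does the whole path have? The forecast that the path would run in two stages does not hold: the path has a single stage.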